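Notes to self on the acyl transfer `C[C:4](=O)[OH:2].CC(N)=[C:9]=[NH:8]>>C/C(N)=[C:9](\[NH:8][C:4](C)=O)[OH:2]`.

Start with what sits where. In acetic acid, `C[C:4](=O)[OH:2]`, C4 is the carbonyl carbon: it carries a methyl group, the carbonyl oxygen and the hydroxyl oxygen O2. In the other molecule, `CC(N)=[C:9]=[NH:8]`, C9 is the middle carbon of two cumulated double bonds. On one side it is joined to N8, which bears a single hydrogen. On the other side it is joined to a carbon that carries a methyl group and an amino group. In the product, `C/C(N)=[C:9](\[NH:8][C:4](C)=O)[OH:2]`, the acetyl group is attached to N8 and the hydroxyl group is attached to C9.

Now the bookkeeping. N8-C4 forms and C9-O2 forms. C4-O2 breaks. O2 keeps its hydrogen on both sides of the arrow, and so does N8. The four reacting atoms N8, C4, O2 and C9 form a ring of four atoms at the transition state.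

What would one guess from the drawings alone? The forecaster reasoned that N8 is the nucleophilic end of the cumulene and C4 its electrophilic partner, so the N8-C4 contact should develop first. It reasoned that the amino group pushes electron density toward N8 and makes C9 a weaker electrophile, so C9-O2 should close only afterwards. The forecaster thought that O2 could not leave C4 until it had C9 to go to. From this sequence it expected a path in two stages, an addition phase and then a phase in which O2 would slide from C4 to C9. The forecaster judged that the transition state should be late, since the cleavage was thought to come after both new bonds. For the barrier, the forecaster argued that cutting a strong bond in a tight ring without acid-base help should be costly, while the push-pull substitution should ease it somewhat.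

Conventions before any number: unless something else is named, an energy here is an electronic energy at B3LYP-D3(BJ)/def2-SVP in the gas phase, and a barrier is counted from the complex of the two partners; and charges are IAO charges and bond orders are Wiberg bond orders in the IAO basis.

Now walk the path. At the reactant end the thing to check is how the four ring atoms stand relative to one another: 1% into the stretch of the path in which the bonds change, the electronic energy at B3LYP-D3(BJ)/def2-SVP in the gas phase stands at 18.1 kcal/mol above the complex of the two partners; N8-C4 is 2.30 Å long (bond order 0.07), C9-O2 is 2.48 Å long (0.02), C4-O2 is 1.39 Å long (0.99).

Next question: where is the top? According to the calculation, the transition state comes at 40% of the stretch of the path in which the bonds change. The climb to that point comes out as a 47.2 kcal/mol barrier in electronic energy above the complex of the two partners at B3LYP-D3(BJ)/def2-SVP in the gas phase. A single-point check on the same geometry gives a 48.2 kcal/mol barrier in electronic energy above the complex of the two partners at ωB97M-V/def2-TZVP//B3LYP-D3(BJ)/def2-SVP in the gas phase. On the height, the blind forecast of 32.0 kcal/mol for the barrier in electronic energy above the complex of the two partners at B3LYP-D3(BJ)/def2-SVP in the gas phase came out 15.2 kcal/mol too low.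

The blind forecast that the transition state would be late does not hold: judged by how far the bond changes have come, the transition state is central.

Just past the top, look again at the same three bonds around the ring: 50% into the stretch of the path in which the bonds change, the electronic energy at B3LYP-D3(BJ)/def2-SVP in the gas phase stands at 41.1 kcal/mol above the complex of the two partners; N8-C4 is 1.66 Å long (bond order 0.70), C9-O2 is 1.81 Å long (0.56), C4-O2 is 1.83 Å long (0.36).

Do the bonds change one after the other? Their midpoints are what I can note down: C4-O2 is half changed at 39% of the stretch of the path in which the bonds change, N8-C4 is half changed at 43% of that stretch, and C9-O2 is half changed at 47% of that stretch. By these midpoints, the guess that the C4-O2 cleavage would come after both new bonds does not hold. Concerning the sequence of the two new bonds: the blind forecast that N8-C4 would change before C9-O2 along the path has the numbers leaning its way: they put N8-C4 ahead, though not by enough on every measure for a firm call. As for the overall form of the path, the forecast that the path would run in two stages does not hold: the path has a single stage.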